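As drawn in `C[S@@:1]([CH2:8][CH:3]=[CH2:7])=[O:5]>>C[S:1][O:5][CH2:7][CH:3]=[CH2:8]`, the sulfur atom S1 of the reactant carries a methyl group, the oxygen O5 and an allyl group, and it is a stereocentre. The allyl group is joined to sulfur through its methylene carbon C8; the middle carbon C3 bears one hydrogen and is double-bonded to C7, a methylene end with two hydrogens. The allyl chain carries no substituent beyond these hydrogens, and O5 is bonded to sulfur alone. In this step C7-O5 forms and C8-S1 breaks, and the reacting atoms S1, O5, C7, C3 and C8 make up a ring of five atoms at the transition state. C3-C8 rises to a double bond, C7-C3 drops to a single bond, and S1-O5 drops to a single bond. The product is a sulfenate ester, and its new link is the one between oxygen and carbon: O5 now bears S1 and C7, S1 bears the methyl group and O5, and C8 is the methylene end of the new double bond.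

We have computed 32 reactions of this reaction's class ourselves and counted them into a card (the numbers of one class's reactions, counted together); as drawn, each of them is a [2,3]-sigmatropic rearrangement of an allylic sulfoxide or selenoxide (the Mislow-Evans type); without exception they start from allyl methyl sulfoxide, an allyl methyl sulfoxide with a group on the middle carbon, an (E) group on the far end carbon or two methyl groups on the far end carbon of the allyl part, or a sulfoxide with an unsubstituted allyl group and a carbon group other than methyl on sulfur; each holds 6 to 11 non-hydrogen atoms in all. A barrier counts from the minimum at the reactant end of the path; all energies are electronic, at ωB97M-V/def2-TZVP//B3LYP-D3(BJ)/def2-SVP in the gas phase. The card's barriers have a median of 25.6 kcal/mol; eight of ten lie between 23.8 kcal/mol and 28.6 kcal/mol. Tried on its own members, each left out in turn, the median of the others misses the calculated barrier by 1.6 kcal/mol on the mean; 75% of these estimates lie within two kcal/mol. The card's estimate for this reaction, made without it, comes to 25.6 kcal/mol. For this reaction the calculation gives a barrier of 25.6 kcal/mol. That lies inside the span of the card's middle eight tenths. The estimate meets the calculated barrier to the tenth; the card's mean error is 1.6 kcal/mol. At the saddle point, in eight of ten of the card's reactions C7-O5 measures between 2.02 Å and 2.12 Å; the card's estimate is 2.07 Å, the calculated length 2.07 Å; in eight of ten of the card's reactions C8-S1 measures between 2.42 Å and 2.54 Å; the card's estimate is 2.49 Å, the calculated length 2.47 Å.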